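Notes for later. What the forecaster had in front of it: the two structures, the bonds that change, the level, the medium and the question. It had no number of the calculation, so no energy, no length and no charge.

The reaction as drawn, which is where anyone has to start: `COC(=O)[N-:3]/[N+:6](C)=[N:8]/C.CCO[C:5]#[CH:1]>>CCO[C:5]1=[CH:1][N:8](C)[N:6](C)[N:3]1C(=O)OC`.

As drawn, from left to right, this step is a 1,3-dipolar cycloaddition of an azimine to an alkyne.

Partner A is `C/[N:8]=[N+:6](\C)[N-:3]C(=O)OC`, which bears N3, N6 and N8, and partner B is `[CH:1]#[C:5]OCC`, which bears C1 and C5.

Reading partner A along the chain: N3 carries the ester group and a formal negative charge, N6 in the middle carries a methyl group and a formal positive charge, and N8 carries a methyl group and is double-bonded to N6. Partner B has a triple bond between C1 and C5. C5 carries the ethoxy group and C1 carries the hydrogen. In the product N8-C1 and N3-C5 are new bonds, so the three nitrogens and the two carbons close a ring of five atoms. N8-N6 drops to a single bond, and C1 and C5 stay joined by a double bond.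

Now the forecast, from those structures alone. The forecaster reasoned that the ethoxy group would push electron density toward C1 and leave C5 comparatively poor in it. It reasoned that the ester group would pull the negative charge of N3 into its carbonyl and make partner A as a whole the acceptor. The main flow of electrons should then run from partner B toward partner A. The forecaster expected N8-C1 to be the shorter new bond at the transition state because the donor character would sit on C1. N3-C5 should stay longer because the ester group would shield and dull N3. The forecaster reasoned that the ring closure should be strongly exothermic. It concluded that the transition state should be early, with both new bonds still long. For the height of the climb, the forecaster judged azimines to be reactive dipoles and partner B a good match for them. It expected a price for bending the linear alkyne and twisting the dipole out of its planar arrangement. From the two it guessed a barrier above the complex of the two partners.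

Now the calculation, one item at a time.

The path runs in one stage. The two new bonds are the place to start. The saddle point has an N8-C1 distance of 2.05 Å at the transition state. The forecast of 2.15 Å for N8-C1 was 0.10 Å too long, which counts as a hit. The other new bond comes in at an N3-C5 distance of 2.32 Å. The forecast of 2.45 Å for N3-C5 was 0.13 Å too long, which counts as a hit. The ring of the product then has an N8-C1 distance of 1.41 Å at the product end of the path and an N3-C5 distance of 1.45 Å.

How much bonding is there at the saddle point? The bond orders are of Wiberg's kind, in the IAO basis and the charges are IAO charges, at B3LYP-D3(BJ)/def2-SVP. Here the optimised structure carries an N8-C1 bond order of 0.38 at the transition state and an N3-C5 bond order of 0.23. Inside the partners the same structure has an N8-N6 bond order of 1.37, an N6-N3 bond order of 1.18 and a C1-C5 bond order of 2.34. N8-C1 has covered 35% of the way to its product bond order, and N3-C5 has covered 24% of the way to its product bond order. On average the two forming bonds stand at 30% of their change in bond order, and the step has a synchronicity of 0.80 at the transition state. The blind forecast that the transition state would be early holds: this is an early transition state.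

Next the orbitals and the charge. The gap from the HOMO of partner B to the LUMO of partner A at B3LYP-D3(BJ)/def2-SVP, 4.5 eV, is smaller than the gap from the HOMO of partner A to the LUMO of partner B at B3LYP-D3(BJ)/def2-SVP, 7.8 eV. At the saddle point partner B has given up 0.09 e of charge at the transition state, and partner A has taken up 0.09 e of charge at the transition state.

Energies come at the end of these notes. Barriers are counted from the complex of the two partners; unless something else is named they are given in electronic energy, in the gas phase, at ωB97M-V/def2-TZVP//B3LYP-D3(BJ)/def2-SVP. The step as a whole has a reaction energy in electronic energy between the minima at the two ends of the path at ωB97M-V/def2-TZVP//B3LYP-D3(BJ)/def2-SVP in the gas phase that comes to -49.2 kcal/mol. Then the split of the saddle point into its parts. The electronic distortion energy of partner A at B3LYP-D3(BJ)/def2-SVP in the gas phase, 9.0 kcal/mol, is smaller than that of partner B, 11.5 kcal/mol. The 9.0 kcal/mol of electronic energy to distort partner A, the 11.5 kcal/mol of electronic energy to distort partner B and the electronic interaction energy of -15.2 kcal/mol between them add up to the barrier of 5.3 kcal/mol in electronic energy above the separated molecules at B3LYP-D3(BJ)/def2-SVP in the gas phase.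

The climb from the complex comes out as a 21.6 kcal/mol barrier in electronic energy above the complex of the two partners at ωB97M-V/def2-TZVP//B3LYP-D3(BJ)/def2-SVP in the gas phase. The blind forecast of 12.0 kcal/mol for the barrier in electronic energy above the complex of the two partners at ωB97M-V/def2-TZVP//B3LYP-D3(BJ)/def2-SVP in the gas phase was 9.6 kcal/mol too low.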